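The 3-pyridyl member is `CC[C:6](=[O:9])/[C:7](c1cccnc1)=[C:5](/C)[O:8][SiH3:3]>>CC/[C:6]([O:9][SiH3:3])=[C:7](\c1cccnc1)[C:5](C)=[O:8]` and the methoxycarbonyloxy member is `CC[C:6](=[O:9])/[C:7](OC(=O)OC)=[C:5](/C)[O:8][SiH3:3]>>CC/[C:6]([O:9][SiH3:3])=[C:7](\OC(=O)OC)[C:5](C)=[O:8]`. As drawn, from left to right, either reaction is a 1,5-shift of a silyl group between the two oxygens of a silyl enol ether of a 1,3-dicarbonyl compound.

The single change between the two structures is the group on C7: the 3-pyridyl member has a six-membered nitrogen-containing ring there, bonded through a ring carbon, and the methoxycarbonyloxy member has a carbonate group, bonded through an oxygen atom and ending in a methoxy group. The rest of the drawing is common to both. In each reactant, C6 is a ketone carbon that bears an ethyl group and the carbonyl oxygen O9. C7 is bonded to C6 and doubly bonded to C5. C5 bears a methyl group and O8, and O8 carries the silyl group, whose silicon is Si3. In the reaction, O9-Si3 forms and O8-Si3 breaks. As drawn, C6-C7 rises to a double bond and C5-O8 rises to a double bond. C7-C5 drops to a single bond and O9-C6 drops to a single bond. C7 belongs to neither O9-Si3 nor O8-Si3: it is the central carbon of the chain, bonded to both carbons that carry the reacting oxygens, and two bonds separate it from each of these oxygens. Each product is again a silyl enol ether, with the silyl group on O9, and C5 is now a ketone carbon bearing its methyl group. C7 keeps its group in each product.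

At 1.0 kcal/mol or less a gap counts as too close to call; both members' barriers are counted from the reactant at its lowest located minimum; one set of geometries, from B3LYP-D3(BJ)/def2-SVP, serves both levels; the barriers are given in electronic energy, in the gas phase. The 3-pyridyl member's barrier stands at 5.5 kcal/mol and the methoxycarbonyloxy member's at 7.0 kcal/mol at M06-2X/def2-TZVP; the gap is 1.5 kcal/mol, and the lower barrier is the 3-pyridyl member's. At ωB97M-V/def2-TZVP the calculation gives 4.9 kcal/mol for the 3-pyridyl member and 5.9 kcal/mol for the methoxycarbonyloxy member; at 1.0 kcal/mol apart the two are too close to call. The change from M06-2X/def2-TZVP to ωB97M-V/def2-TZVP moves the 3-pyridyl member's barrier by -0.6 kcal/mol and the methoxycarbonyloxy member's by -1.1 kcal/mol; taken as the methoxycarbonyloxy member's barrier less the 3-pyridyl member's, the gap is +1.5 kcal/mol at M06-2X/def2-TZVP and +1.0 kcal/mol at ωB97M-V/def2-TZVP, a move of 0.5 kcal/mol. With 42 pairs of 51 reactions of this class counted, a gap moves by 0.2 kcal/mol in the median where a barrier moves by 1.4 kcal/mol (sizes alone), and by 0.5 kcal/mol or less in eight pairs of ten; 22 of the pairs have a gap that is called at M06-2X/def2-TZVP: at ωB97M-V/def2-TZVP the order is kept in 16 of these, turned round in none and too close to call in 6; this pair is among those counted. Turning to a further pair of the class, the gap at ωB97M-V/def2-TZVP is estimated as the gap at M06-2X/def2-TZVP, plus or minus 0.5 kcal/mol in eight cases of ten; a barrier by itself moves by 1.4 kcal/mol in the median, at least twice as far as a gap (0.2 kcal/mol); these numbers leave aside how near either level comes to the truth. For this pair the gap's move is 0.5 kcal/mol: within the 0.5 kcal/mol that covers eight cases of ten; the order of the two is called at M06-2X/def2-TZVP and too close to call at ωB97M-V/def2-TZVP.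

How often such an estimate holds was counted on some computed cases of the class; for further cases it may hold less often.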